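In `CC(C)(C)O[C:7]([S:5][CH2:9][CH:2]=[CH2:8])=[CH2:6]` the carbon C7 carries three things: a tert-butoxy group through oxygen, the sulfur S5, and a terminal methylene C6 joined to it by a double bond. On the other side of S5 stands an allyl group, attached through the methylene C9, which is followed by C2 and the terminal alkene carbon C8. Counting along the chain from C6 through C7, S5, C9 and C2 to C8 gives six atoms with a double bond at each end and the sulfur-carbon single bond in the middle.

The product `CC(C)(C)O[C:7](=[S:5])[CH2:6][CH2:8][CH:2]=[CH2:9]` tells what has to happen. C6-C8 forms, and S5-C9 breaks. C7-S5 rises to a double bond, while C6-C7 drops to a single bond. In the allyl part, C9-C2 rises to a double bond and C2-C8 drops to a single bond, so the allyl group ends up attached by the opposite terminus. The tert-butoxy group stays on C7 throughout and takes no part in the bond changes. At the saddle point the reacting atoms form a ring of six atoms, and the optimised structure has it as a chair. The saddle point and the minima on both sides were optimised at B3LYP-D3(BJ)/def2-SVP; the other levels discussed below are single points on those structures.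

Two questions remain open at this stage. How high is the barrier of this step, and what does the exchange of the drawn bonds give back in energy? And how far does each answer depend on the level that is named with it?

As to convention, barriers are counted from the reactant at its lowest located minimum; unless something else is named they are given in electronic energy, in the gas phase, at B3LYP-D3(BJ)/def2-SVP. For the geometry's own level the calculation finds a 16.4 kcal/mol barrier in electronic energy above the reactant at its lowest located minimum at B3LYP-D3(BJ)/def2-SVP in the gas phase. Across the step as a whole it gives a -18.3 kcal/mol reaction energy in electronic energy between the separate, relaxed molecules of the two sides at B3LYP-D3(BJ)/def2-SVP in the gas phase.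

The second level keeps the basis set of the first. Here the step has a 17.3 kcal/mol barrier in electronic energy above the reactant at its lowest located minimum at PBE0-D3(BJ)/def2-SVP//B3LYP-D3(BJ)/def2-SVP in the gas phase. In terms of the shift, going from B3LYP-D3(BJ)/def2-SVP to PBE0-D3(BJ)/def2-SVP//B3LYP-D3(BJ)/def2-SVP, in electronic energy in the gas phase, moves the barrier, counted from the reactant at its lowest located minimum, by 0.9 kcal/mol, which counts as about the same. The two sides of the step are separated by a -19.6 kcal/mol reaction energy in electronic energy between the separate, relaxed molecules of the two sides at PBE0-D3(BJ)/def2-SVP//B3LYP-D3(BJ)/def2-SVP in the gas phase.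

The third level differs from the first in both parts of its name. The computed result is a 21.6 kcal/mol barrier in electronic energy above the reactant at its lowest located minimum at M06-2X/def2-TZVP//B3LYP-D3(BJ)/def2-SVP in the gas phase, accompanied by a -15.4 kcal/mol reaction energy in electronic energy between the separate, relaxed molecules of the two sides at M06-2X/def2-TZVP//B3LYP-D3(BJ)/def2-SVP in the gas phase. Set against the geometry's own level, going from B3LYP-D3(BJ)/def2-SVP to M06-2X/def2-TZVP//B3LYP-D3(BJ)/def2-SVP, in electronic energy in the gas phase, raises the barrier, counted from the reactant at its lowest located minimum, by 5.2 kcal/mol.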